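`CC(C)/[CH:5]=[CH:2]/[CH2:3][Si:7](F)(F)F`

Si7 bears three fluorines and sits on the methylene carbon C3. Next to C3 stands C2, which carries one hydrogen and is doubly bonded to C5; C5 in turn bears one hydrogen and an isopropyl group. The step as drawn runs `CC(C)/[CH:5]=[CH:2]/[CH2:3][Si:7](F)(F)F>>CC(C)[C@H:5]([CH:2]=[CH2:3])[Si:7](F)(F)F`. As drawn, from left to right, this step is a 1,3-silyl shift of an allylsilane. In the product Si7, with its three fluorines, stands on C5, two bonds along the chain from C3. C5 now carries four different groups: the trifluorosilyl group, the isopropyl group, a hydrogen and the vinyl group made of C2 and C3, and the structure is drawn as one stereoisomer at that carbon. C3 has become the methylene end of that vinyl group. The drawn changes at silicon are two: Si7-C5 forms and Si7-C3 breaks. In the carbon chain, C2-C5 drops to a single bond and C3-C2 rises to a double bond. No bond within the isopropyl group or between Si7 and fluorine changes in the drawing.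

Throughout, energies are given in electronic energy at B3LYP-D3(BJ)/def2-SVP in the gas phase, unless something else is named, and a barrier is counted from the minimum at the reactant end of the path. Likewise, bond orders are Wiberg bond orders in the IAO basis and charges are IAO charges. On the way up, the atoms to read are Si7, C3 and C5. 26% of the way along the stretch of the path in which the bonds change the electronic energy at B3LYP-D3(BJ)/def2-SVP in the gas phase lies 34.9 kcal/mol above the minimum at the reactant end of the path; Si7-C5 measures 2.45 Å (bond order 0.14), Si7-C3 measures 1.91 Å (0.68). Where on the path does the transition state for the passage of Si7 from C3 to C5 lie? The transition state lies at 53% of the stretch of the path in which the bonds change. How high is the barrier for that passage of Si7 between C3 and C5? The saddle point of the path comes out with a 46.2 kcal/mol barrier in electronic energy above the minimum at the reactant end of the path at B3LYP-D3(BJ)/def2-SVP in the gas phase, set beside a 46.9 kcal/mol barrier in electronic energy above the minimum at the reactant end of the path at ωB97M-V/def2-TZVP//B3LYP-D3(BJ)/def2-SVP in the gas phase. How far have the changes at Si7, C3 and C5 come at the transition state? Judged by how far the bond changes have come at the transition state, 51% on average (under 40% early, over 60% late), the transition state is central; the per cent of the stretch says where it lies on the way, which is another measure. The path runs in one stage.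

On the descent from the transition state, the bonds to look at are again Si7-C5 and Si7-C3. 75% of the way along the stretch of the path in which the bonds change the electronic energy at B3LYP-D3(BJ)/def2-SVP in the gas phase lies 37.7 kcal/mol above the minimum at the reactant end of the path; Si7-C5 measures 1.97 Å (bond order 0.63), Si7-C3 measures 2.43 Å (0.16). From the point at 75% of that stretch the energy has 35.0 kcal/mol yet to fall to the minimum at the product end of the path. The calculation gives a 2.7 kcal/mol reaction energy in electronic energy between the minima at the two ends of the path at B3LYP-D3(BJ)/def2-SVP in the gas phase.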